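Take nothing on trust; start with what the drawing shows. The reactant `N[c:3]1[n:8][n:4][nH][c:2]1O` is a five-membered ring made of two carbons and three nitrogens. C3 carries an amino group and is joined in the ring to N8 on one side and to C2 on the other. C2 carries a hydroxyl group and is joined to the ring nitrogen that bears a hydrogen. That nitrogen is in turn joined to N4, and N4 to N8, which completes the ring.

In the product `N[C:3]1=[N:8][N:4]2N[C:2]21O` all these links are still there, and one is added. C2-N4 forms. C2 and N4 were both neighbours of the nitrogen that bears the hydrogen, so the new bond closes a ring of three atoms: C2, N4 and that nitrogen. The same bond leaves a ring of four atoms on its other side, made of C2, C3, N8 and N4. The two small rings share the new bond. In the drawn product C2 has four single bonds, to the hydroxyl oxygen, to C3 and to two nitrogens, and C3 is drawn with a double bond to N8.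

What has to be known? How high does the energy stand along the way from one structure to the other? Where on that way is the transition state? How long is the contact between C2 and N4 at each place, and how much of a bond is it there? Does the path have one stage or several?

Two conventions come before any number. On energies, energies are given in electronic energy at B3LYP-D3(BJ)/def2-SVP in the gas phase, unless something else is named, and a barrier is counted from the minimum at the reactant end of the path. On bonding, by bond order is meant the Wiberg bond order in the IAO basis.

Begin near the reactant end of the stretch and look at the two atoms that are to be joined. In the calculation, 4% into the stretch of the path in which the bonds change, the electronic energy at B3LYP-D3(BJ)/def2-SVP in the gas phase stands at 93.0 kcal/mol above the minimum at the reactant end of the path; C2-N4 is 2.02 Å long (bond order 0.19).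

Where, then, is the top? The computed path answers: the transition state lies at 26% of the stretch of the path in which the bonds change. What is the distance between the two atoms at that place? There, 26% into the stretch of the path in which the bonds change, the electronic energy at B3LYP-D3(BJ)/def2-SVP in the gas phase stands at 97.5 kcal/mol above the minimum at the reactant end of the path; C2-N4 is 1.91 Å long (bond order 0.42). Read as a height, this is a 97.5 kcal/mol barrier in electronic energy above the minimum at the reactant end of the path at B3LYP-D3(BJ)/def2-SVP in the gas phase. A sceptic asks at once what a second method makes of the same geometries. It yields a 94.1 kcal/mol barrier in electronic energy above the minimum at the reactant end of the path at ωB97M-V/def2-TZVP//B3LYP-D3(BJ)/def2-SVP in the gas phase.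

How does the place of the top compare with the progress of the bond itself? Along the path, C2-N4 reaches half of its change at 35% of the stretch of the path in which the bonds change. The verdict of the calculation on the saddle point: judged by how far the bond changes have come, the transition state is early.

Is there a pause or a second hump beyond it? By the computed profile, the path runs in one stage.

What remains is the product side, and again the thing to look at is the pair C2 and N4, now inside the ring of three atoms. Toward that end, 77% into the stretch of the path in which the bonds change, the electronic energy at B3LYP-D3(BJ)/def2-SVP in the gas phase stands at 82.4 kcal/mol above the minimum at the reactant end of the path; C2-N4 is 1.63 Å long (bond order 0.81).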